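Two small molecules meet here. In `Fc1ccccc1[C:4]#[CH:8]` the carbon C4 carries a phenyl ring with a fluorine on the ring carbon adjacent to the one bonded to C4, the terminal carbon C8 carries one hydrogen, and a triple bond joins the two. In `C[S:6][OH:1]` the sulfur S6 carries a methyl group and the oxygen O1, and O1 carries the hydrogen H1. The reaction as drawn is `Fc1ccccc1[C:4]#[CH:8].C[S:6][OH:1]>>C[S@:6](/[CH:8]=[CH:4]/c1ccccc1F)=[O:1]`.

Reading across the arrow, two bonds form, C4-H1 and C8-S6, and one breaks, O1-H1. H1 passes from the oxygen to C4, the carbon that bears the ring, and S6 becomes attached to C8. In the product, a double bond joins C4 and C8, and the sulfur carries the methyl group, C8 and a double bond to O1. As drawn, from left to right, this step is a syn addition of a sulfenic acid to an alkyne over five centres, giving the vinyl sulfoxide.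

On what structures do the energies rest? The saddle point and the minima on both sides were optimised at B3LYP-D3(BJ)/def2-SVP, and every other level here is a single-point energy on those structures. The level is B3LYP-D3(BJ)/def2-SVP in the gas phase, the energies are given in electronic energy and a barrier is counted from the separated molecules, unless something else is named.

What does B3LYP-D3(BJ)/def2-TZVP do to the barrier? And what do ωB97M-V/def2-TZVP and ωB97X-D/6-311+G(d,p) do?

The first change is to the basis set alone. Going from B3LYP-D3(BJ)/def2-SVP to B3LYP-D3(BJ)/def2-TZVP//B3LYP-D3(BJ)/def2-SVP, in electronic energy in the gas phase, raises the barrier, counted from the separated molecules, by 2.0 kcal/mol.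

Next the functional is exchanged as well, with that basis set kept. Going from B3LYP-D3(BJ)/def2-SVP to ωB97M-V/def2-TZVP//B3LYP-D3(BJ)/def2-SVP, in electronic energy in the gas phase, raises the barrier, counted from the separated molecules, by 5.4 kcal/mol.

The last level differs from the geometry's own in both functional and basis set. Going from B3LYP-D3(BJ)/def2-SVP to ωB97X-D/6-311+G(d,p)//B3LYP-D3(BJ)/def2-SVP, in electronic energy in the gas phase, raises the barrier, counted from the separated molecules, by 8.4 kcal/mol.

Those are the differences, and the question left open is where each barrier stands. The reference point for all three shifts is an 8.8 kcal/mol barrier above the separated molecules, in electronic energy at B3LYP-D3(BJ)/def2-SVP in the gas phase. With the basis set changed, the step has a 10.8 kcal/mol barrier above the separated molecules, in electronic energy at B3LYP-D3(BJ)/def2-TZVP//B3LYP-D3(BJ)/def2-SVP in the gas phase. With the functional exchanged as well, the calculation has a 14.2 kcal/mol barrier above the separated molecules, in electronic energy at ωB97M-V/def2-TZVP//B3LYP-D3(BJ)/def2-SVP in the gas phase. The remaining single point yields a 17.2 kcal/mol barrier above the separated molecules, in electronic energy at ωB97X-D/6-311+G(d,p)//B3LYP-D3(BJ)/def2-SVP in the gas phase.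

What energy separates the two sides of the reaction, taken in the same sequence of levels? The opening value is a reaction energy of -27.9 kcal/mol between the separate, relaxed molecules of the two sides, in electronic energy at B3LYP-D3(BJ)/def2-SVP in the gas phase. The changed basis set gives a reaction energy of -34.0 kcal/mol between the separate, relaxed molecules of the two sides, in electronic energy at B3LYP-D3(BJ)/def2-TZVP//B3LYP-D3(BJ)/def2-SVP in the gas phase. Next comes a reaction energy of -32.4 kcal/mol between the separate, relaxed molecules of the two sides, in electronic energy at ωB97M-V/def2-TZVP//B3LYP-D3(BJ)/def2-SVP in the gas phase. The series closes with a reaction energy of -25.1 kcal/mol between the separate, relaxed molecules of the two sides, in electronic energy at ωB97X-D/6-311+G(d,p)//B3LYP-D3(BJ)/def2-SVP in the gas phase.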